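The forecaster thought first of what the drawing leaves behind when two hydrogens go: a fragment with a positive oxygen next to a negative methylene carbon. Let us put the reaction on the board, `C[CH:3](C)[O:9][CH3:1]>>C[C:3](C)=[O+:9][CH2-:1].[H][H]`, and read it ourselves. The reactant is `[CH3:1][O:9][CH:3](C)C`, an ether with a methyl group on one side of O9 and an isopropyl group on the other. H1 sits on the methyl carbon C1, and H3 sits on C3, the carbon that carries the two methyl groups. C1-H1 breaks, C3-H3 breaks, and H1-H3 forms. In the drawn product `[CH2-:1][O+:9]=[C:3](C)C`, O9 bears the formal positive charge and C1 the formal negative one. The reacting atoms C1, H1, H3, C3 and O9 make a ring of five atoms at the transition state.

Now the forecast. The forecaster reasoned that nothing in the molecule would stabilise the charge separation of the product. It reasoned that the two methyl groups on C3 could help the cationic side somewhat, while the negative carbon would have no acceptor to lean on. The product should therefore lie very high above the reactant, and the forecaster inferred that the transition state would be late, with both bonds to hydrogen stretched. The two hydrogens were expected to differ in character. The forecaster pictured H3 as hydride-like, since C3 would be the side that becomes short of electrons. It pictured H1 as proton-like, with C1 expected to keep the electron pair. The forecaster argued that C3-H3 should be the more stretched of the two at the transition state, because C3 would be flattening toward its double bond to oxygen. For the barrier, the forecaster reasoned from a product with separated charges and a cyclic arrangement that it expected to get no special stabilisation, and it guessed one of the highest closed-shell barriers one could draw for this molecule.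

The data set of Grambow, Pattanaik and Green gives the saddle point and the energies at B97-D3/def2-mSVP: electronic energies in the gas phase, each side as the set optimised it, the molecules of a side together as one complex. Ours, at B3LYP-D3(BJ)/def2-SVP on the set's geometries, are the bond orders (Wiberg, IAO basis), the IAO charges and any energy named at that level. The set checked that the motion of the imaginary mode fits the bonds that change, and it reports no path followed down from the saddle point.

We take the geometry before any energy. The bonds to hydrogen are ordinary ones in the ether, with a C1-H1 distance of 1.10 Å in the reactant and a C3-H3 distance of 1.11 Å. At the methyl side, the optimised saddle point shows a C1-H1 distance of 1.83 Å at the transition state. On that length, the forecast of 1.45 Å for C1-H1 came out 0.38 Å too short. At the isopropyl side we find a C3-H3 distance of 1.87 Å. The forecast of 1.60 Å for C3-H3 came out 0.27 Å too short. Setting the two side by side, C3-H3 at the transition state, 1.87 Å, is longer than C1-H1, 1.83 Å. Between the two hydrogens the calculation has an H1-H3 distance of 0.84 Å at the transition state, which we can hold against an H1-H3 distance of 0.75 Å in the products' complex.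

How do the bond orders read the same picture? They show C1-H1 with a bond order of 0.25 at the transition state and C3-H3 with a bond order of 0.22, next to H1-H3 with a bond order of 0.71. The carbon-oxygen side appears as O9-C3 with a bond order of 1.20. As shares of each bond's change, C1-H1 stands at 75% of its change in bond order, and C3-H3 stands at 77% of its change in bond order. For the new bond, H1-H3 stands at 73% of its change in bond order. We may write beside these a synchronicity of 0.99 at the transition state. As to where the saddle point sits between the two sides, the blind forecast that the transition state would be late holds: the transition state is late.

The energies come last on the board. The products lie at a 67.4 kcal/mol reaction energy. For the way back, the computed surface leaves a reverse barrier of 3.5 kcal/mol above the products' complex. In the forward direction we have a 70.9 kcal/mol barrier above the reactant. Against that figure, the blind forecast of 95.0 kcal/mol for the barrier came out 24.1 kcal/mol too high.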